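Reading off what sits on the reacting atoms, I start from `FC(F)/[CH:3]=[CH:9]/[CH:6]=[CH:4]/CCC[CH:2]=[CH2:1]>>FC(F)[C@H:3]1[CH2:1][C@@H:2]2CCC[C@H:4]2[CH:6]=[CH:9]1`. C3 carries the difluoromethyl group. C1 is a bare methylene end, and C2 is its neighbour. A three-carbon tether joins C4 to C2. Two bonds form: C4-C2 and C3-C1. C4-C6, C9-C3 and C2-C1 each drop to a single bond. C6-C9 rises to a double bond.

As drawn, from left to right, this step is an intramolecular Diels-Alder reaction.

The forecaster reasoned that the difluoromethyl group should lower the diene orbitals slightly. It reasoned that the alkene would bring no activation of its own. The forecaster argued that a trans fusion on this short tether should put the saddle point a bit above an ordinary case. It thought the tether would keep the climb comparable to intermolecular cases. The forecaster reasoned that trading two pi bonds for two sigma bonds should release much energy. It expected the trans fusion and the lost conjugation to give some of that back.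

Now I need numbers, and I fix the terms first. What follows is electronic energy at ωB97M-V/def2-TZVP on geometries from B3LYP-D3(BJ)/def2-SVP in the gas phase, with each barrier counted from the reactant at its lowest located minimum, wherever nothing else is named. For this saddle point the calculation gives a barrier of 27.5 kcal/mol above the reactant at its lowest located minimum, in electronic energy at ωB97M-V/def2-TZVP//B3LYP-D3(BJ)/def2-SVP in the gas phase. On the climb itself, the blind forecast of 24.0 kcal/mol for the barrier in electronic energy above the reactant at its lowest located minimum at ωB97M-V/def2-TZVP//B3LYP-D3(BJ)/def2-SVP in the gas phase lies 3.5 kcal/mol under the calculated value.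

I go through the kinds of energy one at a time. Zero-point energy is the vibrational energy a molecule keeps even in its lowest state. With that term I reach a barrier of 28.5 kcal/mol above the reactant at its lowest located minimum, in electronic energy with zero-point energy at ωB97M-V/def2-TZVP//B3LYP-D3(BJ)/def2-SVP in the gas phase. Enthalpy comes next, as a barrier of 27.0 kcal/mol above the reactant at its lowest located minimum, in enthalpy at ωB97M-V/def2-TZVP//B3LYP-D3(BJ)/def2-SVP in the gas phase. Free energy arrives at a barrier of 31.7 kcal/mol above the reactant at its lowest located minimum, in free energy (harmonic, 1 M) at ωB97M-V/def2-TZVP//B3LYP-D3(BJ)/def2-SVP in the gas phase. The low modes get their own treatment in a barrier of 30.6 kcal/mol above the reactant at its lowest located minimum, in free energy (low modes after Grimme, 1 M) at ωB97M-V/def2-TZVP//B3LYP-D3(BJ)/def2-SVP in the gas phase.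

Now I hold the geometries fixed and change the method. The barrier in electronic energy above the reactant at its lowest located minimum in the gas phase, always with the saddle point and the minima on both sides as optimised at B3LYP-D3(BJ)/def2-SVP, comes to 22.6 kcal/mol at B3LYP-D3(BJ)/def2-SVP, 29.6 kcal/mol at B3LYP/6-31G(d), 26.0 kcal/mol at M06-2X/6-311+G(d,p), 22.6 kcal/mol at PBE0-D3(BJ)/def2-TZVP and 27.5 kcal/mol at ωB97M-V/def2-TZVP.

I turn to solvent last. At B3LYP-D3(BJ)/def2-SVP, in electronic energy, the SMD (solvation model based on density) continuum model of acetonitrile in place of the gas phase moves the barrier, counted from the reactant at its lowest located minimum, by 0.0 kcal/mol: the two values count as about the same. With the other solvent, at B3LYP-D3(BJ)/def2-SVP, in electronic energy, the SMD (solvation model based on density) continuum model of toluene in place of the gas phase moves the barrier, counted from the reactant at its lowest located minimum, by 0.3 kcal/mol: the two values count as about the same.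

Now I follow the step to its end. The path closes with a -39.6 kcal/mol reaction energy between the minima at the two ends of the path, in electronic energy at ωB97M-V/def2-TZVP//B3LYP-D3(BJ)/def2-SVP in the gas phase. The blind forecast of -35.0 kcal/mol for the reaction energy in electronic energy between the reactant and the product, each at its lowest located minimum at ωB97M-V/def2-TZVP//B3LYP-D3(BJ)/def2-SVP in the gas phase lies 0.9 kcal/mol over the calculated value and counts as a hit.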